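`C=[CH:2][CH:6]=O.C=[C:3](C)[NH:5]N`

Which of C3-C2, N5-C6, C6-C2 and N5-C3 are made and which are broken in `C=[CH:2][CH:6]=O.C=[C:3](C)[NH:5]N>>C=[CH:2][C:3](=C)C.N[NH:5][CH:6]=O`? The steps of its class are taken from two public data sets and computed anew: those in which the same pattern of bonds between the same elements forms, breaks and changes in order.

Two bonds form, C3-C2 and N5-C6, and two bonds break, C6-C2 and N5-C3. Each of the four reacting atoms has one bond partner among them and exchanges it for another: C2 and N5 each end up bonded to a new atom, and so do C3 and C6.

What are the two molecules that carry these atoms? The first, `C=[CH:2][CH:6]=O`, is propenal. Its C6 is the aldehyde carbon, bearing one hydrogen and a double bond to oxygen. Its C2 bears one hydrogen and a double bond to a terminal methylene. The second, `C=[C:3](C)[NH:5]N`, is a hydrazine attached to an alkene carbon. Its C3 bears a methyl group and a double bond to a methylene, and its N5 bears one hydrogen and a terminal amino group.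

What stays as drawn? Each hydrogen remains on its atom, the carbon-oxygen double bond remains at C6, and both carbon-carbon double bonds remain. Neither molecule carries a formal charge.

How are the reacting atoms linked at the saddle point? There, C2, C3, N5 and C6 form a ring of four atoms.

What is new in the products? In `C=[CH:2][C:3](=C)C`, which is isoprene, the new bond C3-C2 joins the two double bonds. In `N[NH:5][CH:6]=O`, which is formyl hydrazine, the new bond N5-C6 gives the aldehyde carbon a nitrogen in the place of C2.

Geometries from B3LYP-D3(BJ)/def2-SVP; on them electronic energies in the gas phase, barriers from the separated molecules.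

This step's barrier reads 82.0 kcal/mol at B3LYP/def2-SVP and 73.7 kcal/mol at B3LYP-D3(BJ)/def2-SVP, a move by -8.3 kcal/mol. In its class, 34 steps computed alike, the same change comes to -8.1 kcal/mol in the median and to between -9.6 kcal/mol and -6.8 kcal/mol in eight of ten: this step lies inside that span. For a next step of this class computed alike: add the class's median to the barrier at B3LYP/def2-SVP and allow for 1.5 kcal/mol: in eight of ten or more of these steps the sum lay that near the barrier at B3LYP-D3(BJ)/def2-SVP. For this step too the sum came within the allowance: 73.9 kcal/mol, 0.2 kcal/mol from its barrier at B3LYP-D3(BJ)/def2-SVP; taken as it is, the barrier at B3LYP/def2-SVP misses that at B3LYP-D3(BJ)/def2-SVP by 8.3 kcal/mol; this step is one of the 34 steps counted.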